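Two amino groups sit on the reacting double bond of `C/[C:1](N)=[C:3](/N)[CH2:2][CH:7]=O>>C[C:1]1(N)[C:3](N)([CH:7]=O)[CH2:2]1`: one on C1, which also bears a methyl group, and one on C3, which also bears the methylene carbon C2. Steps of two public data sets, computed anew, with the same pattern of forming, breaking and order-changing bonds between the same elements make up its class.

The reactant is an open chain of five carbons. It runs from the methyl group through C1 and C3 to C2 and ends at C7, the carbon of an aldehyde group. The methylene carbon C2 stands between C3 and C7 and, as drawn, has no bond to C1. C7 carries one hydrogen and its oxygen, and the carbon-oxygen double bond stands unchanged on both sides of the arrow. Neither amino group appears among the bonds that change, and each stays on its own carbon. The methyl group likewise stays on C1.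

All the changes belong to the same step. C2-C7 breaks, so the methylene carbon gives up the aldehyde group. C3-C7 forms, and that aldehyde group is now attached to C3. C2-C1 forms, which joins the methylene carbon to the other end of the former double bond. C3-C1 drops to a single bond. The reacting atoms form a ring of four atoms at the saddle point. No hydrogen changes its carbon, and the two species are isomers.

What is new in the product `C[C:1]1(N)[C:3](N)([CH:7]=O)[CH2:2]1` is a three-membered carbon ring, in which C3 now bears an amino group and the aldehyde group side by side.

The geometries come from B3LYP-D3(BJ)/def2-SVP; the barriers, electronic energies in the gas phase, count from the minimum at the reactant end of the path. This step's barrier reads 58.9 kcal/mol at M06-2X/def2-TZVP and 59.7 kcal/mol at ωB97M-V/def2-TZVP, a move by +0.8 kcal/mol. In its class, 256 steps computed alike, the same change comes to +0.8 kcal/mol in the median and to between -0.4 kcal/mol and +2.1 kcal/mol in eight of ten: this step lies inside that span. A next step of this class computed alike: its barrier at M06-2X/def2-TZVP plus the class's median, give or take 1.3 kcal/mol, is what to expect at ωB97M-V/def2-TZVP: it held in eight of ten or more of these steps. On this step itself 58.9 kcal/mol with the median added gives 59.7 kcal/mol, 0.0 kcal/mol from the 59.7 kcal/mol at ωB97M-V/def2-TZVP: within that allowance; taken as it is, the barrier at M06-2X/def2-TZVP misses that at ωB97M-V/def2-TZVP by 0.8 kcal/mol; this step is one of the 256 steps counted.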